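`Brc1ccc([C:3]#[N+:8][CH2-:1])cc1.c1coc([C:7]#[N:4])n1`

The bonds at stake are C3-C7 and C1-N4 in `Brc1ccc([C:3]#[N+:8][CH2-:1])cc1.c1coc([C:7]#[N:4])n1>>Brc1ccc([C:3]2=[N:8][CH2:1][N:4]=[C:7]2c2ncco2)cc1`. I mark both as forming, and I mark nothing as breaking. C1 is the methylene end of `[CH2-:1][N+:8]#[C:3]c1ccc(Br)cc1`, and C3 is the carbon that carries the bromine-bearing benzene ring. Both are joined to N8. C7 and N4 are the two atoms of the cyano group of `[N:4]#[C:7]c1ncco1`. The new ring closes through C3, N8, C1, N4 and C7.

Now the one change. The second reaction is `Brc1ccc([C:3]#[N+:8][CH2-:1])cc1.FC(F)(F)[C:7]#[N:4]>>FC(F)(F)[C:7]1=[N:4][CH2:1][N:8]=[C:3]1c1ccc(Br)cc1`. The oxazol-2-yl member has its oxazole ring on C7, the trifluoromethyl member has its trifluoromethyl group there, and the rest is the same in both. C7 gains a bond in this step, and the varied group stands right on it. That leaves me with questions. What happens to the barrier? What differs at the saddle point? Where does each member end up?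

For energies, the setting, unless another is named: electronic energy, ωB97M-V/def2-TZVP//B3LYP-D3(BJ)/def2-SVP, the gas phase, with a barrier measured from the separated molecules. Take the barrier itself: from the trifluoromethyl member to the oxazol-2-yl member the barrier in electronic energy above the separated molecules at ωB97M-V/def2-TZVP//B3LYP-D3(BJ)/def2-SVP in the gas phase goes up by 5.3 kcal/mol, from -1.7 kcal/mol to 3.6 kcal/mol.

Next I go to the saddle point of each member. The group stands on C7. The bond to ask about now is C3-C7. How long is it in each member? In the calculation, C3-C7 at the transition state of the oxazol-2-yl member, 2.23 Å, is shorter than that bond at the transition state of the trifluoromethyl member, 2.27 Å. Then the bond at the other end of the new ring, C1-N4, between the methylene end and the nitrogen of the cyano group. How long is that one? I find that C1-N4 at the transition state of the trifluoromethyl member, 2.52 Å, is longer than that bond at the transition state of the oxazol-2-yl member, 2.41 Å.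

I take bond orders next, and bond orders are Wiberg bond orders in the IAO basis, at B3LYP-D3(BJ)/def2-SVP. How evenly do the two new bonds change? The synchronicity at the transition state of the trifluoromethyl member, 0.78, is smaller than that at the transition state of the oxazol-2-yl member, 0.89. How far have they come? Here the two forming bonds have made 18% of their change in bond order on average at the transition state of the trifluoromethyl member, and the two forming bonds have made 23% of their change in bond order on average at the transition state of the oxazol-2-yl member. Where does that place the saddle point on the path? The transition state is early in both members.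

The ring product of the oxazol-2-yl member is `Brc1ccc(C2=NCN=C2c2ncco2)cc1`, and that of the trifluoromethyl member is `FC(F)(F)C1=NCN=C1c1ccc(Br)cc1`. Now the end of the step: the reaction energy in electronic energy between the separate, relaxed molecules of the two sides at ωB97M-V/def2-TZVP//B3LYP-D3(BJ)/def2-SVP in the gas phase for the oxazol-2-yl member, -68.0 kcal/mol, is higher than that for the trifluoromethyl member, -73.2 kcal/mol. I turn back to the barriers once, with the energies of the geometry optimisation: the barrier in electronic energy above the separated molecules at B3LYP-D3(BJ)/def2-SVP in the gas phase for the trifluoromethyl member, -5.5 kcal/mol, is lower than that for the oxazol-2-yl member, 1.3 kcal/mol.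

And the C1-N4 distance at the transition state: does it go along with the barrier here?

In this pair the lower barrier in electronic energy above the separated molecules at ωB97M-V/def2-TZVP//B3LYP-D3(BJ)/def2-SVP in the gas phase goes with the longer C1-N4 distance at the transition state.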